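`[cH:1]1ccc[c:6]([O:4]C)[c:3]1-[c:13]1[cH:11][nH][n:12][c:10]1-[c:2]1[cH:5]cc(O)cc1[OH:8]`

The bond C3-C13 is what moves in this case; it joins a benzene ring to a pyrazole ring, and each ring turns about it against the other. The full structure is `[cH:1]1ccc[c:6]([O:4]C)[c:3]1-[c:13]1[cH:11][nH][n:12][c:10]1-[c:2]1[cH:5]cc(O)cc1[OH:8]`. The neural network potential OrbMol v2 yielded both geometries and energies. Before any geometry is read, the drawing itself sets out the terms of the motion. The motion is a biaryl-type turn through the plane. Of the four atoms beside the axis, C6 bears a methoxy group, C1 bears a hydrogen, C10 bears an aryl ring and C11 bears a hydrogen. Within the pyrazole ring, N12 is bonded to C10, and a nitrogen bearing hydrogen lies between N12 and C11. The ring on C10 carries a hydroxyl group ending in H8 on the carbon next to C2, and another hydroxyl group stands opposite C2 across that ring.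

The drawing leaves several matters open. As the rings pass through the plane, which neighbour meets which? How tight do those meetings become? Does H8 keep its place near N12? Does the ring on C10 hold still? And what does the passage cost in energy?

The geometry along the path takes these questions in turn. At the transition state C6 faces C11 and C1 faces C10. The passage with C6 facing C10 was not computed. The twist about C3-C13 is about 50° in the first minimum, 1° at the transition state and about 40° in the second minimum. At the transition state the torsion angle C6-C3-C13-C10 comes to -179°. Where C6 passes C11, the nearest approach is O4···H11 at 2.21 Å, and at the saddle point, where C1 meets C10, H1···C2 is down to 2.32 Å. In the first minimum C3-C13 is 1.48 Å, at the transition state 1.48 Å, in the second minimum 1.47 Å.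

The account then moves away from the axis, to the ring on C10 and its hydroxyl group. The distance H8···N12 is 1.9 Å in the first minimum, 2.8 Å in the transition structure and 3.4 Å in the second minimum. C10-C2 turns as well on the way.

The energy profile along this path comes last. The zero is the first minimum, with gas-phase electronic energy. The turn climbs to a saddle point 5.7 kcal/mol above the start. One starting conformer underlies the barrier. The second minimum sits 3.1 kcal/mol above the first. The turn in reverse meets a return barrier of 2.6 kcal/mol. The potential approximates ωB97M-V with def2-TZVPD.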